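Which of two shapes of the six-atom transition state, boat or chair, gives the rearrangement of `C=COC/C=C\Cc1ccccc1` the lower barrier, and how do the two transition states compare?

The numbered structure is `c1ccc(C/[CH:8]=[CH:9]\[CH2:1][O:5][CH:6]=[CH2:2])cc1`. C2 is the unsubstituted methylene end of the vinyl group, and C6 beside it carries O5. O5 is joined to C1, a methylene bonded to C9. C9 is double-bonded to C8, this double bond is cis, and C8 carries the benzyl group, the one substituent other than hydrogen on the carbon ends of the reacting chain. The reacting atoms run C2, C6, O5, C1, C9, C8, and at the transition state they form a ring of six atoms.

Both paths change the same bonds: `c1ccc(C/[CH:8]=[CH:9]\[CH2:1][O:5][CH:6]=[CH2:2])cc1>>c1ccc(C[C@H:8]([CH2:2][CH:6]=[O:5])[CH:9]=[CH2:1])cc1`. C2-C8 forms and O5-C1 breaks. C6-O5 rises to a double bond and C1-C9 rises to a double bond, while C2-C6 and C9-C8 each drop to a single bond. The paths go by the shape of that ring, boat on one and chair on the other. As drawn, the boat path ends in `[CH2:1]=[CH:9][C@@H:8]([CH2:2][CH:6]=[O:5])Cc1ccccc1` and the chair path in `[CH2:1]=[CH:9][C@H:8]([CH2:2][CH:6]=[O:5])Cc1ccccc1`, but these two aldehydes are mirror images, and each path gives both, since the reactant is achiral.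

The forecaster reasoned that the chair would keep the six atoms staggered with its partial bonds well aligned. It reasoned that the cis benzyl group would be forced pseudoaxial in the chair and would raise that shape somewhat. The forecaster thought that the boat would put the same group into eclipsed contacts and would overlap the breaking and forming bonds poorly. The forecaster expected that the chair would have the lower barrier, and it expected that the cis group would trim the gap.

Unless something else is named, an energy here is an electronic energy at ωB97M-V/def2-TZVP on geometries from B3LYP-D3(BJ)/def2-SVP in the gas phase, and a barrier is counted from the reactant at its lowest located minimum. The blind forecast that the chair path would have the lower barrier holds: the barrier in electronic energy above the reactant at its lowest located minimum at ωB97M-V/def2-TZVP//B3LYP-D3(BJ)/def2-SVP in the gas phase on the chair path, 33.3 kcal/mol, is lower than that on the boat path, 39.0 kcal/mol. As for the size of the separation, the blind forecast of 3.5 kcal/mol for the gap by which the chair path would lie below the other, both barriers taken in electronic energy above the reactant at its lowest located minimum at ωB97M-V/def2-TZVP//B3LYP-D3(BJ)/def2-SVP in the gas phase, came out 2.2 kcal/mol too small.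

Next come the two transition states in turn. By bond order is meant the Wiberg bond order in the IAO basis, at B3LYP-D3(BJ)/def2-SVP. The boat path reaches a transition state with C2-C8 at 2.47 Å and O5-C1 at 2.00 Å at the boat transition state. O5-C1 is further along than C2-C8 at the boat transition state. The chair path reaches one with C2-C8 at 2.39 Å and O5-C1 at 1.93 Å at the chair transition state. At the chair transition state, C2-C8 is less advanced than O5-C1. On the position along the path, the transition state is central in both paths.

With both transition states described, the chair path is favoured over the boat path, of the paths computed. In numbers, the barrier in electronic energy above the reactant at its lowest located minimum at ωB97M-V/def2-TZVP//B3LYP-D3(BJ)/def2-SVP in the gas phase of the chair path lies 5.7 kcal/mol below that of the boat path.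

How do the two transition states compare bond by bond? For the forming bond, the share of its change in bond order that C2-C8 has made at the boat transition state, 27%, and that at the chair transition state, 30%, are about the same. For the breaking bond, the share of its change in bond order that O5-C1 has made at the chair transition state, 54%, is smaller than that at the boat transition state, 61%. At the product end of the two paths, the reaction energy in electronic energy between the separate, relaxed molecules of the two sides at ωB97M-V/def2-TZVP//B3LYP-D3(BJ)/def2-SVP in the gas phase on the boat path, -17.3 kcal/mol, and that on the chair path, -17.3 kcal/mol, are about the same. The calculation also supplies a second pair of barriers: the barrier in electronic energy above the reactant at its lowest located minimum at B3LYP-D3(BJ)/def2-SVP in the gas phase on the boat path, 33.4 kcal/mol, is higher than that on the chair path, 29.0 kcal/mol.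

Does the O5-C1 distance at the transition state go along with the barrier in this pair?

In this pair the lower barrier in electronic energy above the reactant at its lowest located minimum at ωB97M-V/def2-TZVP//B3LYP-D3(BJ)/def2-SVP in the gas phase goes with the shorter O5-C1 distance at the transition state.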